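`N#Cc1cccc(/[CH:3]=[CH:2]\[CH2:4][O:9][C:1](C(F)(F)F)=[NH:8])c1`

Two groups sit directly on the reacting atoms as drawn: a trifluoromethyl group on C1 and, on C3, an aryl ring that bears a cyano group meta to the chain: `N#Cc1cccc(/[CH:3]=[CH:2]\[CH2:4][O:9][C:1](C(F)(F)F)=[NH:8])c1>>N#Cc1cccc([C@@H:3]([CH:2]=[CH2:4])[NH:8][C:1](C(F)(F)F)=[O:9])c1`. The step drawn here, read from left to right, is a [3,3]-sigmatropic rearrangement of an allylic imidate to an amide (the Overman type). On the left stands the imidate. C3 bears the aryl ring and one hydrogen and is joined by a double bond, drawn cis, to C2. C2 bears one hydrogen and is bonded to the methylene carbon C4, which is bonded to O9, and O9 is bonded to C1. C1 is doubly bonded to N8, which bears one hydrogen. On the right stands a trifluoroacetamide, with C1 as its carbonyl carbon, O9 as the carbonyl oxygen and N8 as the amide nitrogen. N8 bears one hydrogen and is bonded to C3. C3 is a stereocentre in the product, drawn with a defined configuration, and bears the aryl ring, one hydrogen, N8 and a vinyl group made up of C2 and the methylene end C4. The new bond is N8-C3, between the nitrogen and the benzylic carbon, and O9-C4 is gone. At C1, C1-O9 rises to a double bond and N8-C1 drops to a single bond. In the three-carbon chain, C4-C2 rises to a double bond and C2-C3 drops to a single bond. The reacting atoms N8, C1, O9, C4, C2 and C3 form a ring of six atoms. Reaction energies are differences between the reactant and the product, each at its lowest located minimum; electronic energies in the gas phase are used throughout; only the level of the energy changes: the geometries are those of B3LYP-D3(BJ)/def2-SVP. At B3LYP-D3(BJ)/def2-SVP this step's reaction energy is -15.8 kcal/mol; at ωB97M-V/def2-TZVP it is -15.2 kcal/mol; that is a shift of +0.6 kcal/mol. For this class (279 counted steps), shifts run from +0.6 kcal/mol to +4.7 kcal/mol in eight cases of ten, with a median of +2.6 kcal/mol; among those counted, this step lies at the lower end of that span. As to a further step of the class, its reaction energy at B3LYP-D3(BJ)/def2-SVP plus 2.6 kcal/mol stands for the one at ωB97M-V/def2-TZVP, allowing 2.1 kcal/mol (how far the span above reaches from its median); that margin is on the change of level alone. Applied to this step, the rule turns -15.8 kcal/mol into -13.2 kcal/mol (plus 2.6 kcal/mol), where ωB97M-V/def2-TZVP gives -15.2 kcal/mol, a gap of 2.0 kcal/mol, inside the margin.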